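`CC(C)(C)[C:9]1=[C:6](C=O)[C:5](=[O:2])[C:7](=[O:10])[O:8]1`

C9 carries a tert-butyl group, C6 next to it carries a formyl group, and a ring double bond joins the two. C5 bears the carbonyl oxygen O2, C7 bears the carbonyl oxygen O10, and the ring oxygen O8 links C7 to C9. The drawn ring has five members and holds two adjacent carbonyl carbons.

The reaction as drawn is `CC(C)(C)[C:9]1=[C:6](C=O)[C:5](=[O:2])[C:7](=[O:10])[O:8]1>>CC(C)(C)[C:9]([C:6](C=O)=[C:5]=[O:2])=[O:8].[C-:7]#[O+:10]`. As drawn, from left to right, this step is a loss of carbon monoxide from a furan-2,3-dione to an alpha-oxoketene.

Two bonds break, O8-C7 and C7-C5, so C7 leaves with O10 as the diatomic on the right. In the open fragment that remains, O8-C9 rises to a double bond, C6-C9 drops to a single bond and C5-C6 rises to a double bond; in the diatomic, C7-O10 rises to a triple bond.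

From these structures the forecaster reasoned that C7-C5 would be the weak bond, joining two carbonyl carbons. It thought O8-C7 would be stiffened by lone-pair donation. The forecaster expected C7-C5 to stretch ahead of O8-C7. The transition state should sit roughly midway, with the weak bond largely broken and the strong one beginning to stretch. The path should run in a single stage with no hidden plateau. The forecaster judged that the step would need moderate heating, since a ketone plus a conjugated ketene would be too small a gain to make it easy.

From here on the calculation speaks: unless something else is named, an energy here is an electronic energy at B3LYP-D3(BJ)/def2-SVP in the gas phase and a barrier is counted from the minimum at the reactant end of the path. Throughout, the bond orders are of Wiberg's kind, in the IAO basis.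

How firm are O8-C7 and C7-C5 near the start? 1% of the way along the stretch of the path in which the bonds change, the electronic energy at B3LYP-D3(BJ)/def2-SVP in the gas phase lies 4.7 kcal/mol above the minimum at the reactant end of the path; O8-C7 measures 1.49 Å (bond order 0.84), C7-C5 measures 1.60 Å (0.85).

Where does the transition state really lie? The transition state lies at 56% of the stretch of the path in which the bonds change. And in bond order, how far have the two breaking bonds gone there? The blind forecast that the transition state would be central does not hold: the two breaking bonds have made 75% of their change in bond order at the transition state, on average: by that measure (under 40% early, over 60% late) it is late; where it lies on the way, in per cent of the stretch, is another measure.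

Which of O8-C7 and C7-C5 goes first? The blind forecast that C7-C5 would change before O8-C7 along the path stays open: the calculation does not settle it.

How many stages does the path take? The forecast that the path would run in one stage holds: the path runs in one stage.

How high is the climb to the transition state? The climb comes out as a barrier of 28.8 kcal/mol at ωB97M-V/def2-TZVP//B3LYP-D3(BJ)/def2-SVP in the gas phase, in electronic energy, above the minimum at the reactant end of the path. Beside it stands a barrier of 30.2 kcal/mol at B3LYP-D3(BJ)/def2-SVP in the gas phase, in electronic energy, above the minimum at the reactant end of the path. The blind forecast of 32.0 kcal/mol for the barrier in electronic energy above the minimum at the reactant end of the path at B3LYP-D3(BJ)/def2-SVP in the gas phase came out 1.8 kcal/mol too high, which counts as a hit.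

What is left of O8-C7 and C7-C5 near the close of the stretch? 98% of the way along the stretch of the path in which the bonds change, the electronic energy at B3LYP-D3(BJ)/def2-SVP in the gas phase lies 26.0 kcal/mol above the minimum at the reactant end of the path; O8-C7 measures 2.50 Å (bond order 0.06), C7-C5 measures 2.72 Å (0.04).

The path goes on beyond the point at 98% of that stretch: the energy there is still 7.2 kcal/mol above the minimum at the product end of the path. The calculation gives a reaction energy of 18.8 kcal/mol at B3LYP-D3(BJ)/def2-SVP in the gas phase, in electronic energy, between the minima at the two ends of the path. On the same geometries the more reliable ωB97M-V/def2-TZVP gives this step a reaction energy of +11.5 kcal/mol.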